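`CC/[N:9]=[C:3](\C)[O:2][C:4](=O)C(F)F`

N9-C4 has to form and O2-C4 has to break in `CC/[N:9]=[C:3](\C)[O:2][C:4](=O)C(F)F>>CC[N:9]([C:3](C)=[O:2])[C:4](=O)C(F)F`.

As drawn, from left to right, this step is a Mumm rearrangement.

What is the reactant? It is the open-chain molecule `CC/[N:9]=[C:3](\C)[O:2][C:4](=O)C(F)F`. C3 carries a methyl group, a double bond to N9 and a single bond to O2. N9 carries an ethyl group. O2 links C3 to C4, the carbonyl carbon of a difluoroacetyl group, and C4 also bears a difluoromethyl group.

Which atoms hold that acyl group? It is bonded through C4 to O2 in the reactant and through C4 to N9 in the product. O2 and N9 are both attached to C3.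

What changes at C3? C3-O2 rises to a double bond, and C3-N9 drops to a single bond.

What is new in the product `CC[N:9]([C:3](C)=[O:2])[C:4](=O)C(F)F`? N9 now bears the two carbonyl carbons C3 and C4 beside its ethyl group, and O2 stands on C3 alone as a carbonyl oxygen.

One level throughout, B3LYP-D3(BJ)/def2-SVP, gas phase, geometries and harmonic frequencies included; in this class one molecule passes through the saddle point; each barrier is taken from the reactant at its lowest located minimum. To the electronic barrier is added the change in zero-point energy, the energy that a molecule's vibrations keep even at absolute zero. This step's barrier: 11.4 kcal/mol in electronic energy, 10.8 kcal/mol with zero-point energy; the correction is -0.6 kcal/mol. The median of the corrections over 155 counted steps of this class is -0.8 kcal/mol; between -1.1 kcal/mol and -0.6 kcal/mol lie four of five; the step told here lies at the upper end of that range. With only the electronic barrier of a further step in hand: take off 0.8 kcal/mol, keep 0.3 kcal/mol as margin; at least four of five counted steps lay inside. On this step the rule predicts 10.6 kcal/mol, the calculation finds 10.8 kcal/mol, 0.2 kcal/mol away, inside the margin.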